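Student: Here is my step, `c1c(C#N)[c:2]([O-:6])ncc1-c1ccc(cc1)-c1ccccc1.C[CH2:4][Br:8]>>N#Cc1[c:2]([O:6][CH2:4]C)ncc(c1)-c1ccc(cc1)-c1ccccc1.[Br-:8]`; what changes at the reacting atoms, and how large is the barrier?

Tutor: Let us begin with the drawing. O6 bears the negative charge and is bonded to C2, a ring carbon. C2 has two ring neighbours: the ring nitrogen and the carbon carrying the cyano group. The ring also carries a biphenyl group, which sits on neither C2 nor a neighbour of C2. In the other partner, C4 is a methylene carbon bonded to a methyl group and to Br8. Compare the two sides of the drawing: O6-C4 forms, C4-Br8 breaks, and the bromine appears on the right as a separate anion.

The step is a substitution of halide by an aryloxide.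

The drawing shows neither distances nor energies, so several questions stay open. How long are these bonds on the reactant side, at the saddle point and on the product side? The optimised structures have C4-Br8 of length 1.98 Å in the path's first minimum, O6-C4 at 2.01 Å and C4-Br8 at 2.51 Å at the saddle point and O6-C4 measuring 1.47 Å at the product end.

What angle do O6, C4 and Br8 make? The computed geometry has O6-C4-Br8 at 164° in the transition structure.

How much bonding do those distances carry? For the next numbers, GFN2-xTB supplied both the charges and the Wiberg bond orders. The calculation shows an O6-C4 bond order of 0.33 in the transition state beside a C4-Br8 bond order of 0.50.

What about the bond between the ring and the oxygen, drawn single on both sides? Its computed value is a C2-O6 bond order of 1.43.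

Which partner gives electrons? The substrate has given up charge at the saddle point, and the bromoethane has taken up charge at the transition state.

Now for your second question, the height of the step. Here, numbers mean gas-phase free energy (1 atm, 298 K, Grimme's treatment of low modes), counted from the isolated molecules, unless said otherwise. OrbMol v2 (a neural network potential) gave both energies and geometries. The step requires a 19.5 kcal/mol barrier. The barrier is that of one starting conformer.

And how do the two sides of the drawing compare in energy? The calculation closes the step with a 2.9 kcal/mol reaction energy between the separate, relaxed molecules of the two sides. The potential mimics ωB97M-V/def2-TZVPD. The uphill reaction energy belongs to the gas phase, where nothing solvates the small halide ion; in a polar solvent such an alkylation as a rule runs downhill.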